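`C[C:5]1=[CH:9][CH:6]=[CH:3]C1.C[CH:8]=[O:2]>>C[C@@:5]12C[C@@H:3]([CH:6]=[CH:9]1)[O:2][C@H:8]2C`

`C[C:5]1=[CH:9][CH:6]=[CH:3]C1.FC(F)(F)[CH:8]=[O:2]>>C[C@@:5]12C[C@@H:3]([CH:6]=[CH:9]1)[O:2][C@H:8]2C(F)(F)F`

One class holds both reactions shown: taken from left to right as drawn, either one is a hetero-Diels-Alder reaction of a diene with a heterodienophile.

The methyl member and the trifluoromethyl member share one diene on the left-hand side: a five-membered carbon ring with double bonds C5-C9 and C6-C3, a methyl group on C5, and a methylene carbon joining C3 to C5. Its partner in each reaction is an aldehyde, whose carbon C8 has a double bond to O2 and carries one hydrogen. The right-hand side of each reaction is one bicyclic molecule. It has two bonds that the left-hand side lacks: C5-C8 forms between the methyl-bearing ring carbon and the aldehyde carbon, and C3-O2 forms between the opposite diene terminus and the oxygen. These close a six-membered ring of C5, C8, O2, C3, C6 and C9, which the methylene carbon bridges between C3 and C5. The drawn double bonds C5-C9, C6-C3 and C8-O2 are gone: each drops to a single bond, and C9-C6 rises to a double bond. The one changed group stands on C8: a methyl group in the methyl member, a trifluoromethyl group in the trifluoromethyl member. On both sides it sits directly on C8, an atom whose bonds change; on the right-hand side, C5 and O2 are the ring neighbours of that carbon.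

At neither level is a structure relaxed again: reactants and products stand as optimised at B3LYP-D3(BJ)/def2-SVP; a difference of 1.0 kcal/mol or less is too close to call; above that, the lower reaction energy is the more negative or less positive one; either member's reaction energy is a difference between the separate, relaxed molecules of the two sides: right-hand side less left-hand side; what is compared throughout is the electronic reaction energy in the gas phase. Taken at M06-2X/def2-TZVP, the reaction energy is -9.9 kcal/mol in the methyl member's case and -19.0 kcal/mol in the trifluoromethyl member's: a difference of 9.1 kcal/mol, and the trifluoromethyl member lies lower. For the reaction energy at ωB97M-V/def2-TZVP the calculation returns -10.9 kcal/mol for the methyl member and -19.9 kcal/mol for the trifluoromethyl member; the trifluoromethyl member's reaction energy is the lower of the two, by 9.0 kcal/mol. The difference, the trifluoromethyl member's reaction energy less the methyl member's, is itself a reaction energy: that of a formal exchange, the trifluoromethyl member's reaction run forwards and the methyl member's run backwards. Putting ωB97M-V/def2-TZVP in place of M06-2X/def2-TZVP shifts the methyl member's reaction energy by -1.0 kcal/mol and the trifluoromethyl member's by -0.9 kcal/mol; the difference was -9.1 kcal/mol and becomes -9.0 kcal/mol: a change of 0.1 kcal/mol. In this class, where 527 pairs of 530 reactions are counted, a pair's difference changes by a median of 0.2 kcal/mol, against 0.7 kcal/mol for a reaction energy alone, both as sizes; in eight pairs out of ten the change is 0.5 kcal/mol or less; 373 pairs can be ranked at M06-2X/def2-TZVP, and at ωB97M-V/def2-TZVP the ranking is unchanged in 354, reversed in none and lost, as too close, in 19; that count includes this pair. On a further pair from this class, take the difference at ωB97M-V/def2-TZVP to be its value at M06-2X/def2-TZVP: within 0.5 kcal/mol of that value eight times out of ten; the ranking is kept in 354 of 373 ranked pairs; the 0.2 kcal/mol of a difference compares with 0.7 kcal/mol for a reaction energy on its own: at least double; the accuracy of either level is not what these counts test. This pair: a change of 0.1 kcal/mol in the difference, within the 0.5 kcal/mol that covers eight pairs in ten; the ranking is the same both times: the trifluoromethyl member lies lower at M06-2X/def2-TZVP and at ωB97M-V/def2-TZVP.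

How often such an estimate holds was counted on some computed cases of the class; for further cases it may hold less often.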